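In `CCC(=O)/[C:2]([CH:6]=[CH2:5])=[CH:1]/[C:4](C)=[C:9]=O>>CCC(=O)[C:2]1=[CH:6][CH2:5][C:9](=O)[C:4](C)=[CH:1]1` the two reacting ends are C9 and C5. C9 is the ketene carbon, double-bonded to oxygen and to C4, and C4 also carries a methyl group. C5 is the methylene end of a vinyl group, and the other vinyl carbon, C6, carries one hydrogen and is attached to C2. C2 bears a propanoyl group and is double-bonded to C1, which carries one hydrogen and links C2 to C4.

As drawn, from left to right, this step is a six-electron ring closure of a dienylketene to a cyclohexa-2,4-dienone.

The left side, `[CH2:5]=[CH:6]/[C:2](=[CH:1]\[C:4](C)=[C:9]=O)C(=O)CC`, is an open chain that ends in the ketene at one end and the vinyl group at the other. The right side, `CCC(=O)[C:2]1=[CH:6][CH2:5][C:9](=O)[C:4](C)=[CH:1]1`, contains a ring of six carbons with a ketone in the ring and two ring double bonds. On the product side C9-C5 is the new bond, and it closes the ring. No bond breaks outright; the double bonds change places along the chain. C9-C4 drops to a single bond, and C9 is now the ring ketone carbon. C4-C1 rises to a double bond. C1-C2 drops to a single bond. C2-C6 rises to a double bond. C6-C5 drops to a single bond, and C5 is now a ring methylene between C6 and C9.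

Electronic energies in the gas phase are used throughout; one set of geometries, optimised at B3LYP-D3(BJ)/def2-SVP, serves both levels; a reaction energy is the difference between the minima at the two ends of the path.

For this step the calculation gives a reaction energy of -31.4 kcal/mol at M06-2X/def2-TZVP and of -33.1 kcal/mol at ωB97M-V/def2-TZVP; the shift is -1.7 kcal/mol.

Among the 67 steps counted for this class, the shift has a median of -2.0 kcal/mol, eight of ten from -2.4 kcal/mol to -1.8 kcal/mol; this step is among those counted and lies over that span.

For a further step in this class, take 2.0 kcal/mol off the value at M06-2X/def2-TZVP, and the result estimates its reaction energy at ωB97M-V/def2-TZVP, with a margin of 0.4 kcal/mol, as far as that span reaches from the median; that margin is on the change of level alone.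

Applied to this step, the rule turns -31.4 kcal/mol into -33.4 kcal/mol (less 2.0 kcal/mol); the value computed at ωB97M-V/def2-TZVP is -33.1 kcal/mol; the difference, 0.3 kcal/mol, is inside the margin; a step beyond the span's end nearer the median can still lie inside the margin, which is the span's longer side.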